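The bonds at stake can be read from the drawn reaction, `CC(=O)O/[C:1]([CH:6]=[CH2:4])=[CH:2]/[CH:7]=[CH:5]\[C:11](C)=[CH2:3]>>CC(=O)O[C:1]1=[CH:6]/[CH2:4][CH2:3]\[C:11](C)=[CH:5]/[CH:7]=[CH:2]\1`. The one new bond is C4-C3, between the two methylene ends of the open chain. As drawn, no bond is broken outright. C4-C6, C1-C2, C7-C5 and C11-C3 each drop to a single bond, and C6-C1, C2-C7 and C5-C11 each rise to a double bond. The ester group stays on C1 and the methyl group stays on C11. The product is an eight-membered ring. The step drawn here, read from left to right, is an 8 pi electrocyclic ring closure of an octatetraene. The barrier is counted from the lowest conformer of the tetraene; the reactant end of the computed path is a coiled form of the chain that lies above that conformer, so a height counted from that end is smaller and is not the barrier of the reaction.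

Structures for the saddle point and for the minima on both sides of it were optimised at B3LYP-D3(BJ)/def2-SVP, in the gas phase. B3LYP/6-31G(d) and ωB97X-D/def2-TZVP enter as single points on those same structures, with no new optimisation. What can be shown here concerns these three levels and this one saddle point, and which level is right lies outside the case. Two questions remain open. What does going from the geometry's own level to each of the other two do to the barrier? And what height does each level then assign to the step? Unless the sentence names something else, read every energy as electronic energy at B3LYP-D3(BJ)/def2-SVP in the gas phase and every barrier as measured from the reactant at its lowest located minimum.

The shifts come before the barriers themselves, taken in the order in which the two single-point levels were named. Set against B3LYP-D3(BJ)/def2-SVP, B3LYP/6-31G(d)//B3LYP-D3(BJ)/def2-SVP raises the barrier, counted from the reactant at its lowest located minimum, by 2.0 kcal/mol; both barriers are in electronic energy in the gas phase. The second single point carries another functional name and another basis set name than the geometry's own level. Set against B3LYP-D3(BJ)/def2-SVP, ωB97X-D/def2-TZVP//B3LYP-D3(BJ)/def2-SVP raises the barrier, counted from the reactant at its lowest located minimum, by 2.0 kcal/mol; both barriers are in electronic energy in the gas phase.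

Now the heights, in the same order. The reference for both shifts is the geometry's own level, where the calculation arrives at an 11.4 kcal/mol barrier above the reactant at its lowest located minimum, in electronic energy at B3LYP-D3(BJ)/def2-SVP in the gas phase. The first single point gives the step a 13.4 kcal/mol barrier above the reactant at its lowest located minimum, in electronic energy at B3LYP/6-31G(d)//B3LYP-D3(BJ)/def2-SVP in the gas phase. The second assigns it a 13.4 kcal/mol barrier above the reactant at its lowest located minimum, in electronic energy at ωB97X-D/def2-TZVP//B3LYP-D3(BJ)/def2-SVP in the gas phase.

The product end poses a separate question: how does the overall energy of the step read at each of the three levels, with the eight-membered ring set against the open chain? For the geometry's own level the step has a reaction energy that comes to -14.3 kcal/mol between the reactant and the product, each at its lowest located minimum, in electronic energy at B3LYP-D3(BJ)/def2-SVP in the gas phase. The first single point returns a reaction energy that comes to -12.5 kcal/mol between the reactant and the product, each at its lowest located minimum, in electronic energy at B3LYP/6-31G(d)//B3LYP-D3(BJ)/def2-SVP in the gas phase. The second single point ends the comparison with a reaction energy that comes to -18.5 kcal/mol between the reactant and the product, each at its lowest located minimum, in electronic energy at ωB97X-D/def2-TZVP//B3LYP-D3(BJ)/def2-SVP in the gas phase.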